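On seeing the structures, the forecaster thought of the azo unit in the six-membered ring. The step in question is drawn as `CC(C)(C)O[C:8]1=[C:2](C(F)(F)F)[CH2:9][N:3]=[N:1][CH2:5]1>>CC(C)(C)O[C:8]([C:2](C(F)(F)F)=[CH2:9])=[CH2:5].[N:3]#[N:1]`. The step drawn here, read from left to right, is a retro-Diels-Alder loss of dinitrogen from a 3,6-dihydropyridazine to a diene.

Counting round the ring of the reactant, the six atoms are C8, C2, C9, N3, N1 and C5, in that order. N1 and N3 make up the azo unit, with N1 bonded to C5 and N3 bonded to C9. C8 and C2 share the ring double bond; C8 carries the tert-butoxy group and C2 carries the trifluoromethyl group. As drawn, C9-N3 and C5-N1 break, and N1-N3 ends as the triple bond of dinitrogen. C2-C8 drops to a single bond, while C9-C2 and C8-C5 each rise to a double bond, leaving C5 and C9 as the methylene ends of the diene. Nothing is drawn as changing inside either substituent.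

The forecaster reasoned that rings of this kind should lose dinitrogen under mild heating, and it inferred a barrier for the bare ring from that. It thought the substituents should have only a mild effect from C8 and C2, away from the breaking bonds. The tert-butoxy group was thought to push density toward C5-N1 and to loosen that bond slightly. The trifluoromethyl group was thought to withdraw density and to stiffen C9-N3. The forecaster expected C5-N1 to stretch further than C9-N3 at the transition state. The forecaster concluded that the donor help would bring the barrier a little below the value for the bare ring. The forecaster judged that partly broken carbon-nitrogen bonds and a partly shortened nitrogen-nitrogen bond would mark a central transition state.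

The energy of the step is the next question. What follows is electronic energy at ωB97M-V/def2-TZVP on geometries from B3LYP-D3(BJ)/def2-SVP in the gas phase wherever nothing else is named, with each barrier counted from the reactant at its lowest located minimum. Across the whole step, the calculation arrives at a reaction energy in electronic energy between the separate, relaxed molecules of the two sides at ωB97M-V/def2-TZVP//B3LYP-D3(BJ)/def2-SVP in the gas phase that comes to -36.5 kcal/mol. The climb comes out as a 12.6 kcal/mol barrier in electronic energy above the reactant at its lowest located minimum at ωB97M-V/def2-TZVP//B3LYP-D3(BJ)/def2-SVP in the gas phase. The blind forecast of 30.0 kcal/mol for the barrier in electronic energy above the reactant at its lowest located minimum at ωB97M-V/def2-TZVP//B3LYP-D3(BJ)/def2-SVP in the gas phase lies 17.4 kcal/mol over the calculated value.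

The geometry of the two breaking bonds comes next. The reactant has C9-N3 at 1.50 Å at the reactant end of the path and C5-N1 at 1.51 Å. The optimised structure of the saddle has C9-N3 at 1.76 Å at the transition state. The forecast of 2.10 Å for C9-N3 is 0.34 Å longer than the calculated value. On the other side of the ring, the same structure has C5-N1 at 1.91 Å. The forecast of 2.22 Å for C5-N1 is 0.31 Å longer than the calculated value.

Bond orders give a second view of the same structure. Charges are IAO charges and bond orders are Wiberg bond orders in the IAO basis, at B3LYP-D3(BJ)/def2-SVP. The two breaking bonds show C9-N3 with a bond order of 0.63 at the transition state and C5-N1 with a bond order of 0.55. The azo unit has N1-N3 with a bond order of 2.36. The three carbon-carbon bonds of the future diene are the next to look at, and they show C9-C2 with a bond order of 1.25, C8-C5 with a bond order of 1.27 and C2-C8 with a bond order of 1.43. Counted as progress, C9-N3 has made 35% of its change in bond order, and C5-N1 has made 43% of its change in bond order. The two breaking bonds have made 39% of their change in bond order on average. Beside these figures stands a synchronicity of 0.90 at the transition state. The path runs in one stage. The blind forecast that the transition state would be central does not hold: the transition state is early.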